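A: How high is the barrier for this step?

B: Look at the drawing first, and the answer will come at the end.

`[RhH2+:3]<-1<-2(<-[P:5](C)(C)c3ccccc3[P:6]1(C)C)(<-[CH:1](=[CH2:4]2)[C@@H](c1ccc(cc1)O)OC/C=C/c1ccc(O)cc1)<-[OH]C>>[RhH+:3]<-1([C@@H:1]([CH3:4])[C@H](OC/C=C/c2ccc(cc2)O)c2ccc(cc2)O)(<-[P:6](c2c([P:5]1(C)C)cccc2)(C)C)<-[OH]C`

A: What kind of step is this?

B: The step is a hydride shift from a cationic rhodium dihydride to the end carbon of a bound alkene.

A: Where do the structures and numbers come from?

B: The neural network potential OrbMol v2 gave energies and geometries.

A: What sits on the metal before anything moves?

B: At the start Rh3 holds bis(dimethylphosphino)benzene and methanol. P5 and P6 form a ring with Rh3, and the alkene C1-C4 sits side-on. Rh3 also carries H3 and an unnamed hydrogen.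

A: What hangs on the alkene?

B: C1 bears a stereocentre with a hydroxyphenyl ring and an ether oxygen. That oxygen leads to a tail with its own alkene and a second hydroxyphenyl ring. The tail stays off the metal in both drawings.

A: Which atoms take part?

B: C4-H3 forms, and Rh3-H3 and Rh3-C4 pass into an agostic contact. C1 stays on Rh3 as an alkyl carbon, and the unnamed hydrogen remains on the metal.

A: The drawing gives no orientation. How does the alkene meet H3?

B: At the start the alkene is already lined up with the bond from Rh3 to H3.

A: The end drawing leaves C4 as a methyl group apart from the metal. Is that the whole story?

B: At the end H3 and C4 are held by Rh3 in an agostic contact that is not drawn.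

A: How does H3 travel?

B: At the saddle point Rh3-H3 stands at 1.62 Å; it is 1.57 Å in the first minimum and 1.82 Å in the second minimum. C4-H3 is 1.20 Å in the second minimum. The saddle-point length of C4-H3 is left out, as the method fixes it less well.

A: And the angle at H3, with C4 beside it?

B: The angle Rh3-H3-C4 goes from 68° in the first minimum to about 90° in the transition state and to 97° in the second minimum. Rh3-C4 goes from 2.27 Å through 2.23 Å at the saddle point to 2.30 Å.

A: What happens in the carbon frame?

B: C1-C4 is 1.37 Å in the first minimum, 1.42 Å at the saddle and 1.49 Å in the second minimum. Rh3-C1 moves from 2.15 Å at the transition state to 2.06 Å in the second minimum.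

A: Do the phosphorus atoms respond?

B: Rh3-P6 passes from 2.38 Å through 2.32 Å in the transition structure to 2.23 Å. Rh3-P5 is 2.25 Å in the first minimum, 2.29 Å at the transition state and 2.34 Å in the second minimum.

A: What charge does the model carry?

B: The system bears one positive charge, and no counterion was included.

A: Back to the energies. What stands behind them?

B: OrbMol v2 approximates ωB97M-V/def2-TZVPD; a small network taught at this level on like steps corrected the electronic energies.

A: What do they leave out for a moving atom?

B: Electronic energies include no zero-point energy, and a hydrogen moves in this step.

A: On what scale do we read them?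

B: Values are gas-phase electronic energy, counted from the starting form. The step takes a climb of 4.5 kcal/mol to the saddle point. The barrier belongs to one starting conformer. The end lies at 0.5 kcal/mol against the start, which counts as level.

A: How far does the calculation reach?

B: The remaining steps of the cycle were left out. Forms with the ligands rearranged were not computed.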